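How high is the barrier of `CC/[CH:6]=[N+:8](\C)[CH2-:9].COC(=O)C[C:7]#[CH:3]>>CC[C@H:6]1[N:8](C)[CH2:9][CH:3]=[C:7]1CC(=O)OC`, and what does its transition state look like?

The forecaster reasoned that this ylide should react readily, seeing only a methyl on its nitrogen and only hydrogen or an ethyl group on its carbon ends. Before we follow that thought, let us fix what the drawing tells us.

The step drawn here, read from left to right, is a 1,3-dipolar cycloaddition of an azomethine ylide to an alkyne.

Partner A is `[CH2-:9]/[N+:8](C)=[CH:6]/CC`, which bears C6, N8 and C9, and partner B is `[CH:3]#[C:7]CC(=O)OC`, which bears C3 and C7.

Two bonds form, C6-C7 and C9-C3, and the product holds a five-membered ring that runs through N8. C6 bears the ethyl group and C7 bears the methylene that leads to the ester group, while C9 and C3 carry only hydrogen.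

Now back to the forecaster, one step at a time. It expected a high-lying filled orbital on partner A. The forecaster judged partner B essentially unactivated, since it saw a saturated carbon between the ester group and the triple bond. It expected the stiff alkyne to resist bending toward the ylide, and it guessed that a real barrier would remain above the separated molecules.

For the two contacts, the forecaster pictured C9 and C3 as the bare ends of their partners. It expected C9-C3 to be the shorter contact at the transition state. C6-C7 should stay the longer one, with the ethyl group and the ester-bearing methylene meeting there. The forecaster reasoned that a strongly downhill step should have an early transition state, with both contacts still beyond their final lengths.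

Now let us turn to the calculation and start with the geometry. The saddle point has a single imaginary frequency of 242i cm-1. The optimised structure shows a C6-C7 distance of 2.60 Å at the transition state.

The forecast of 2.45 Å for C6-C7 was 0.15 Å too short, which counts as a hit.

For the other new bond, the structure shows a C9-C3 distance of 2.52 Å.

The forecast of 2.25 Å for C9-C3 was 0.27 Å too short.

For scale, the path ends with a C6-C7 distance of 1.53 Å at the product end of the path and a C9-C3 distance of 1.52 Å.

Lengths give one view of the saddle point, and bonding gives another. Charges are IAO charges and bond orders are Wiberg bond orders in the IAO basis, at B3LYP-D3(BJ)/def2-SVP. The two new bonds stand at a C6-C7 bond order of 0.16 at the transition state and a C9-C3 bond order of 0.19. The bonds flanking N8 and the alkyne bond stand at a C6-N8 bond order of 1.34, a C9-N8 bond order of 1.35 and a C7-C3 bond order of 2.68.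

How far has each new bond come? C6-C7 has made 15% of its change in bond order, and C9-C3 has made 17% of its change in bond order. The two forming bonds have made 16% of their change in bond order on average.

The blind forecast that the transition state would be early holds: the saddle point is early.

Next we can compare the two bonds with each other. At the transition state, C9-C3 and C6-C7 are about equally far along, with a synchronicity of 0.94 at the transition state. The path has a single stage. The motion across the saddle point divides in its own way: of the stretching of the two forming bonds in the imaginary mode, C6-C7 makes up 36%, and of the stretching of the two forming bonds in the imaginary mode, C9-C3 makes up 64%.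

That leaves the energies, so we need a convention for them. Energies are given in electronic energy at ωB97M-V/def2-TZVP//B3LYP-D3(BJ)/def2-SVP in the gas phase and a barrier is counted from the separated molecules, unless something else is named.

Consider the partners first. Partner A has the HOMO of partner A at -4.0 eV at B3LYP-D3(BJ)/def2-SVP, and partner B has the LUMO of partner B at 0.1 eV at B3LYP-D3(BJ)/def2-SVP. On the orbital side, the gap from the HOMO of partner A to the LUMO of partner B at B3LYP-D3(BJ)/def2-SVP, 4.0 eV, is smaller than the gap from the HOMO of partner B to the LUMO of partner A at B3LYP-D3(BJ)/def2-SVP, 7.5 eV.

Reaching the saddle point means bending both molecules. The electronic distortion energy of partner B at B3LYP-D3(BJ)/def2-SVP in the gas phase, 5.2 kcal/mol, is larger than that of partner A, 3.3 kcal/mol. Against that cost stands an electronic interaction energy of -16.8 kcal/mol between the two distorted partners at the transition state at B3LYP-D3(BJ)/def2-SVP in the gas phase.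

Over the whole step, the calculation gives a -94.1 kcal/mol reaction energy between the separate, relaxed molecules of the two sides, in electronic energy at ωB97M-V/def2-TZVP//B3LYP-D3(BJ)/def2-SVP in the gas phase.

Finally, here is the answer to your first question, in two figures. One figure is a barrier that comes to 2.8 kcal/mol above the complex of the two partners, in electronic energy at ωB97M-V/def2-TZVP//B3LYP-D3(BJ)/def2-SVP in the gas phase. The other figure is a barrier that comes to -5.2 kcal/mol above the separated molecules, in electronic energy at ωB97M-V/def2-TZVP//B3LYP-D3(BJ)/def2-SVP in the gas phase.

The blind forecast of 11.0 kcal/mol for the barrier in electronic energy above the separated molecules at ωB97M-V/def2-TZVP//B3LYP-D3(BJ)/def2-SVP in the gas phase was 16.2 kcal/mol too high.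

Counted from the separated molecules this barrier is negative: the two first bind to a complex 8.0 kcal/mol below them, and the saddle point still lies below where they started.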